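Look at the starting molecule with me, `c1coc([C:7]([CH2:4][O:1][CH:8]=[CH2:5])=[CH2:3])n1`, and read off what sits where. C7 carries an oxazole ring, a five-membered ring with one oxygen and one nitrogen, and it is double-bonded to the methylene end C3. C7 is also joined to the methylene carbon C4, which is bound to the ether oxygen O1. On the other side of O1 you find a vinyl group, C8 and its terminal methylene C5. So you have two carbon-carbon double bonds, linked through C4 and O1.

Now the product, `c1coc([C:7](=[CH2:4])[CH2:3][CH2:5][CH:8]=[O:1])n1`. What has to happen? C5-C3 forms and O1-C4 breaks. Around them the double bonds change places. C8-O1 rises to a double bond, which gives the aldehyde, and C4-C7 rises to a double bond. C5-C8 drops to a single bond, and C7-C3 drops to a single bond. The oxazole stays on C7 throughout and none of its own bonds is touched.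

What shape does the saddle point take? In the optimised structure the reacting atoms form a ring of six atoms, in a chair. That saddle point and the minima on both sides of it were optimised at B3LYP-D3(BJ)/def2-SVP, and every other level below is a single point on those structures.

How high is the barrier, and how does the number differ from one level to another? One convention before any energy: what follows is electronic energy at B3LYP-D3(BJ)/def2-SVP in the gas phase wherever nothing else is named, with each barrier counted from the reactant at its lowest located minimum. At the geometry's own level the step shows a 27.7 kcal/mol barrier in electronic energy above the reactant at its lowest located minimum at B3LYP-D3(BJ)/def2-SVP in the gas phase. For the two sides of the reaction you get a reaction energy of -18.0 kcal/mol in electronic energy between the separate, relaxed molecules of the two sides at B3LYP-D3(BJ)/def2-SVP in the gas phase.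

Keep the basis set and take away the dispersion term. What does the barrier come to now? The single points yield a 30.8 kcal/mol barrier in electronic energy above the reactant at its lowest located minimum at B3LYP/def2-SVP//B3LYP-D3(BJ)/def2-SVP in the gas phase. As for the shift, set against B3LYP-D3(BJ)/def2-SVP, B3LYP/def2-SVP//B3LYP-D3(BJ)/def2-SVP raises the barrier, counted from the reactant at its lowest located minimum, by 3.1 kcal/mol, both in electronic energy in the gas phase. Beside it stands a reaction energy of -16.5 kcal/mol in electronic energy between the separate, relaxed molecules of the two sides at B3LYP/def2-SVP//B3LYP-D3(BJ)/def2-SVP in the gas phase.

Now put the dispersion term back and change the basis set. Here the result is a 25.3 kcal/mol barrier in electronic energy above the reactant at its lowest located minimum at B3LYP-D3(BJ)/6-31G(d)//B3LYP-D3(BJ)/def2-SVP in the gas phase. With it comes a reaction energy of -19.2 kcal/mol in electronic energy between the separate, relaxed molecules of the two sides at B3LYP-D3(BJ)/6-31G(d)//B3LYP-D3(BJ)/def2-SVP in the gas phase. And the shift of the barrier? Set against B3LYP-D3(BJ)/def2-SVP, B3LYP-D3(BJ)/6-31G(d)//B3LYP-D3(BJ)/def2-SVP lowers the barrier, counted from the reactant at its lowest located minimum, by 2.4 kcal/mol, both in electronic energy in the gas phase.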